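`C[N:9]([C:8](c1cccc(C#N)c1)=[O:2])[SiH:5](C)C`

Which bonds have to be made and broken, with Si5, N9 and O2 as the atoms in question, in `C[N:9]([C:8](c1cccc(C#N)c1)=[O:2])[SiH:5](C)C>>C/[N:9]=[C:8](\c1cccc(C#N)c1)[O:2][SiH:5](C)C`? The step drawn here, read from left to right, is a 1,3-shift of a silyl group from nitrogen to oxygen.

Si5-O2 forms and Si5-N9 breaks. One bond is new on the product side and one is gone, and Si5 is the atom that the two share.

What is the molecule on the left? It is an amide. C8 carries O2 through a double bond, and through single bonds it carries N9 and a benzene ring. That six-membered ring bears a cyano group meta to C8. N9 has three neighbours: C8, a methyl group and Si5. Si5 has four: N9, two methyl groups and one hydrogen.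

What is the molecule on the right? It is a silyl imidate, an isomer of the amide. O2 now has two neighbours, C8 and Si5, and Si5 has O2 as its one bond to a heteroatom. N9 has two neighbours as well, C8 and its methyl group.

What happens between C8 and its two heteroatoms? Neither bond to C8 is lost, but the drawing moves the double bond. N9-C8 rises to a double bond. C8-O2 drops to a single bond. C8 has three neighbours on each side of the arrow: O2, N9 and the ring carbon.

Both levels are run on one set of geometries, from B3LYP-D3(BJ)/def2-SVP; electronic energies in the gas phase are used throughout; by reaction energy is meant the difference between the reactant and the product, each at its lowest located minimum. For this step the calculation gives a reaction energy of 3.4 kcal/mol at B3LYP-D3(BJ)/def2-SVP and of 1.9 kcal/mol at ωB97M-V/def2-TZVP; the shift is -1.5 kcal/mol. Over 198 counted steps of this class, shifts run from -2.9 kcal/mol to -1.3 kcal/mol in eight cases of ten, with a median of -1.7 kcal/mol; this step is among those counted and lies inside that span. Given a further step of the class, the estimate of the reaction energy at ωB97M-V/def2-TZVP is the value at B3LYP-D3(BJ)/def2-SVP less 1.7 kcal/mol, give or take 1.2 kcal/mol, as far as that span reaches from the median; the margin tells how well the one level can stand in for the other in this class, not how accurate either is. Worked on this step, 3.4 kcal/mol less 1.7 kcal/mol makes 1.7 kcal/mol, against 1.9 kcal/mol at ωB97M-V/def2-TZVP, 0.2 kcal/mol away, inside the margin.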